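`Cl[C:1]([CH:7]=[C:2]=[O:10])=[O:3].FC(F)(F)[C:4]#[CH:5]>>FC(F)(F)[c:4]1[o:3][c:1](Cl)[cH:7][c:2](=[O:10])[cH:5]1`

`C[C:1](=[O:3])[CH:7]=[C:2]=[O:10].FC(F)(F)[C:4]#[CH:5]>>C[c:1]1[o:3][c:4](C(F)(F)F)[cH:5][c:2](=[O:10])[cH:7]1`

As drawn, from left to right, either reaction is a [4+2] cycloaddition of an alpha-oxoketene with an alkyne to a 4H-pyran-4-one.

The single change between the two structures is the group on C1: a chlorine atom in the chloro member, a methyl group in the methyl member. In both members C1 is a carbonyl carbon, double-bonded to O3 and joined by a single bond to C7. C7 carries one hydrogen and is double-bonded to C2, the ketene carbon, which bears O10. The alkyne is the same in both members: C4 bears a trifluoromethyl group and C5 bears a hydrogen.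

Two bonds form, O3-C4 and C2-C5, and no bond breaks as drawn. O3-C1 drops to a single bond, C7-C2 drops to a single bond, C1-C7 rises to a double bond, and C4-C5 goes from a triple to a double bond. C1 is an end of neither new bond. It stands next to O3, an end of O3-C4, and two atoms along from C2, an end of C2-C5.

Each product is a six-membered ring with one oxygen in it and a ketone carbonyl across from that oxygen. The ring runs O3, C1, C7, C2, C5, C4, with O10 on C2.

The geometries come from B3LYP-D3(BJ)/def2-SVP for both kinds of energy, the harmonic frequencies from the same level; a gap is called only where it is larger than 1.0 kcal/mol; for either member a barrier is the height above the separated molecules; the level B3LYP-D3(BJ)/def2-SVP and the gas phase hold for every barrier here; to get the zero-point-corrected energy, the harmonic vibrations' zero-point energy is added to the electronic energy.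

For the chloro member the barrier in electronic energy is 18.9 kcal/mol, for the methyl member it is 14.7 kcal/mol; between the two lies a gap of 4.2 kcal/mol, the methyl member being the lower.

The barriers in the zero-point-corrected energy are 19.6 kcal/mol for the chloro member and 15.6 kcal/mol for the methyl member; between the two lies a gap of 4.0 kcal/mol, the methyl member being the lower.

The chloro member's barrier moves by +0.7 kcal/mol from electronic energy to the zero-point-corrected energy, the methyl member's by +0.9 kcal/mol; with its sign, as the methyl member's barrier less the chloro member's, the gap reads -4.2 kcal/mol and then -4.0 kcal/mol: a move of 0.2 kcal/mol.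

Among 299 counted pairs that 216 reactions of the class form, 1.0 kcal/mol is the median size of a barrier's move and 0.1 kcal/mol that of a gap's; eight of ten gaps move by 0.2 kcal/mol or less; 196 of the pairs have a gap that is called in electronic energy: in the zero-point-corrected energy the order is kept in 194 of these, turned round in none and too close to call in 2; this pair is one of those counted.

Where a further pair of the class comes in, carry the gap over from electronic energy to the zero-point-corrected energy unchanged and allow 0.2 kcal/mol, which covers eight cases of ten; a barrier by itself moves by 1.0 kcal/mol in the median, at least twice as far as a gap (0.1 kcal/mol); none of these numbers says how accurate the harmonic treatment is.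

For this pair the gap's move is 0.2 kcal/mol: within the 0.2 kcal/mol of eight in ten; and the order stands: the lower barrier is the methyl member's in electronic energy and in the zero-point-corrected energy.

How often such an estimate holds was counted on some computed cases of the class; for further cases it may hold less often.

The electronic barriers are better taken from ωB97M-V/def2-TZVP, which on the same geometries gives 26.4 kcal/mol for the chloro member and 22.7 kcal/mol for the methyl member.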